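The frontier orbital energies of the two molecules open this case, and for that the molecules need names: partner A is `CCC[C:10](=[C:9]=[O:8])[C:5](C)=[O:7]`, which bears C5, O7, O8, C9 and C10, and partner B is `[CH:2]#[C:6]OC`, which bears C2 and C6. The calculation places the HOMO of partner A at -6.7 eV at B3LYP-D3(BJ)/def2-SVP and the LUMO of partner A at -1.4 eV at B3LYP-D3(BJ)/def2-SVP. Beside these stand the HOMO of partner B at -6.6 eV at B3LYP-D3(BJ)/def2-SVP and the LUMO of partner B at 1.3 eV at B3LYP-D3(BJ)/def2-SVP. Which pairing of an occupied with an empty orbital lies closer? The gap from the HOMO of partner B to the LUMO of partner A at B3LYP-D3(BJ)/def2-SVP, 5.3 eV, is smaller than the gap from the HOMO of partner A to the LUMO of partner B at B3LYP-D3(BJ)/def2-SVP, 8.1 eV.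

As drawn, the step reads `CCC[C:10](=[C:9]=[O:8])[C:5](C)=[O:7].CO[C:6]#[CH:2]>>CCC[c:10]1[c:9](=[O:8])[c:6](OC)[cH:2][o:7][c:5]1C`. As drawn, from left to right, this step is a [4+2] cycloaddition of an alpha-oxoketene with an alkyne to a 4H-pyran-4-one.

Reading the structures, two bonds form, O7-C2 and C9-C6, and none breaks. The drawn product carries a six-membered ring. In partner A, C9 is the central carbon of the ketene unit and holds O8, C10 bears a propyl chain, and C5 bears a methyl group and O7. In partner B, C6 bears the methoxy group and C2 bears a hydrogen. O7-C5 and C10-C9 each drop to a single bond, and C5-C10 rises to a double bond. C2-C6, a triple bond in partner B, is a double bond in the product. This leaves several questions open. How far have the new bonds come at the saddle point? Which partner gives electrons there? What does it cost to bring each partner into its shape, how high is the barrier, and where does the step end?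

The saddle point has a single imaginary frequency of 477i cm-1 and lengths of 2.17 Å for O7-C2 and 2.06 Å for C9-C6 at the transition state. The same two contacts end at an O7-C2 distance of 1.36 Å at the product end of the path and a C9-C6 distance of 1.48 Å. Bond orders are Wiberg bond orders in the IAO basis and charges are IAO charges, at B3LYP-D3(BJ)/def2-SVP. The optimised structure carries an O7-C2 bond order of 0.22 at the transition state and a C9-C6 bond order of 0.33. In terms of progress, O7-C2 stands at 20% of its change in bond order, and C9-C6 stands at 32% of its change in bond order. The two forming bonds have made 26% of their change in bond order on average. What of the bonds inside partner A at this point? The saddle point holds an O7-C5 bond order of 1.58, a C10-C9 bond order of 1.37 and a C5-C10 bond order of 1.23. Where does this place the structure on the path? This is an early transition state. Along the path the bonds change in one stage.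

Now the electrons. Partner B has given up 0.11 e of charge at the transition state, and partner A has taken up 0.11 e of charge at the transition state. On partner B, the calculation pairs C2 with a charge of -0.32 e at the reactant end of the path with C2 with a charge of -0.17 e at the transition state.

The remaining questions concern energies. The level is ωB97M-V/def2-TZVP//B3LYP-D3(BJ)/def2-SVP in the gas phase, the energies are given in free energy (harmonic, 1 M) and a barrier is counted from the complex of the two partners, unless something else is named. What does the shape at the saddle point cost each partner? The electronic distortion energy of partner B at B3LYP-D3(BJ)/def2-SVP in the gas phase, 11.9 kcal/mol, is smaller than that of partner A, 17.9 kcal/mol. The contact between them brings an electronic interaction energy of -10.0 kcal/mol between the two distorted partners at the transition state at B3LYP-D3(BJ)/def2-SVP in the gas phase. How high is the climb? The computed step has a barrier that comes to 34.2 kcal/mol in free energy (harmonic, 1 M) above the complex of the two partners at ωB97M-V/def2-TZVP//B3LYP-D3(BJ)/def2-SVP in the gas phase. The step ends with a reaction energy of -48.5 kcal/mol in free energy (harmonic, 1 M) between the minima at the two ends of the path at ωB97M-V/def2-TZVP//B3LYP-D3(BJ)/def2-SVP in the gas phase.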